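`O=[C:4]1[O:5][CH2:7][CH:8]=[CH:1][C@@H:3]1Cc1ccccc1>>O=[C:4]=[O:5].c1ccc(C/[CH:3]=[CH:1]/[CH:8]=[CH2:7])cc1`

`O=[C:4]1[O:5][CH2:7][CH:8]=[CH:1][C@@H:3]1c1ccncc1>>O=[C:4]=[O:5].c1cc(/[CH:3]=[CH:1]/[CH:8]=[CH2:7])ccn1`

Read from left to right, both reactions drawn here are of one class: each is a retro-hetero-Diels-Alder loss of carbon dioxide from a 3,6-dihydro-2-pyranone to a diene.

The ring is the same in both reactions: the benzyl member and the 4-pyridyl member each start from a six-membered cyclic ester with one carbon-carbon double bond in the ring. Going round it, the carbonyl carbon C4 carries the ring oxygen O5, O5 is joined to the methylene carbon C7, C7 to C8, C8 is double-bonded to C1, and C1 is joined to C3, which closes back onto C4. The bond changes are shared as well. Two ring bonds break, C3-C4 and C7-O5. The carbonyl carbon C4 leaves with its own oxygen and O5 as carbon dioxide, and O5-C4 rises to a double bond. In the four-carbon chain that remains, C3-C1 and C8-C7 each rise to a double bond, and C1-C8 drops to a single bond. The one change is the group on C3, an atom at one end of the breaking C3-C4 bond. In the benzyl member, C3 bears the benzyl group, a methylene carbon between C3 and a phenyl ring. In the 4-pyridyl member, C3 bears the 4-pyridyl group, with a carbon of the pyridine ring bonded straight to C3. The products are carbon dioxide, the same in both, and a diene running from C3 to C7, with its methylene end at C7 and the changed group on C3.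

Two barriers that lie 1.0 kcal/mol or less apart count as too close to call; every barrier below is an electronic energy in the gas phase; the zero of both barriers is the reactant at its lowest located minimum; each structure is the one optimised at B3LYP-D3(BJ)/def2-SVP, whatever the level of its energy.

For the benzyl member the barrier at B3LYP-D3(BJ)/def2-SVP is 39.0 kcal/mol, for the 4-pyridyl member it is 37.8 kcal/mol, a gap of 1.2 kcal/mol with the 4-pyridyl member as the lower.

At B3LYP-D3(BJ)/def2-TZVP the barrier is 36.4 kcal/mol for the benzyl member and 35.1 kcal/mol for the 4-pyridyl member: the 4-pyridyl member has the lower barrier, by 1.3 kcal/mol.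

Between B3LYP-D3(BJ)/def2-SVP and B3LYP-D3(BJ)/def2-TZVP the two barriers move by -2.6 kcal/mol (the benzyl member) and -2.7 kcal/mol (the 4-pyridyl member); taken as the 4-pyridyl member's barrier less the benzyl member's, the gap is -1.2 kcal/mol at B3LYP-D3(BJ)/def2-SVP and -1.3 kcal/mol at B3LYP-D3(BJ)/def2-TZVP, a move of 0.1 kcal/mol.

Across 387 counted pairs of 306 reactions in this class, a single barrier moves by a median of 3.0 kcal/mol, the gap of a pair by a median of 0.4 kcal/mol, signs left aside; eight of ten gaps stay within 0.8 kcal/mol; counted over the 267 pairs whose gap is called at B3LYP-D3(BJ)/def2-SVP: the same order at B3LYP-D3(BJ)/def2-TZVP in 244, the other order in none, too close to call in 23; this pair is one of those counted.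

As for a further pair of this class, what the gap is at B3LYP-D3(BJ)/def2-SVP serves as the estimate at B3LYP-D3(BJ)/def2-TZVP, and eight of ten stay within 0.8 kcal/mol of that; a single barrier is another matter: its median move, 3.0 kcal/mol, is at least twice the gap's, 0.4 kcal/mol; what is counted is what the change of level does to a pair's gap, not the error of either level.

This pair's own move of the gap, 0.1 kcal/mol, lies within the 0.8 kcal/mol that covers eight cases of ten; and the order stands: the lower barrier is the 4-pyridyl member's at B3LYP-D3(BJ)/def2-SVP and at B3LYP-D3(BJ)/def2-TZVP.

How often such an estimate holds was counted on some computed cases of the class; for further cases it may hold less often.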